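This case concerns a single saddle point and the several numbers that can be quoted for it. In `CC(C)(C)c1cccc(=[S:4])[nH:1]1`, N1 carries H1 and stands in the ring between two carbons: one bears a tert-butyl group, and the other bears S4 as a doubly bonded sulfur. The partner is a water molecule, `[OH2:8]`, whose O8 carries H8. The whole step is drawn as `CC(C)(C)c1cccc(=[S:4])[nH:1]1.[OH2:8]>>CC(C)(C)c1cccc([SH:4])[n:1]1.[OH2:8]`. Two bonds form, H1-O8 and S4-H8, and two break, H1-N1 and O8-H8. The ring nitrogen ends up without its hydrogen, the sulfur gains one, and the oxygen exchanges one hydrogen for another.

The step drawn here, read from left to right, is a tautomerisation by a 1,3-proton shift over one relay molecule.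

How high is the saddle point of this step, and how does that figure depend on the kind of energy quoted? Where does the path end relative to where it began?

Read every energy as electronic energy at ωB97M-V/def2-TZVP on geometries from B3LYP-D3(BJ)/ma-def2-SVP (with p functions on hydrogen) in a conductor-like polarizable continuum model of water unless the sentence names something else, and every barrier as measured from the separated molecules; the geometries were optimised in that medium too.

The starting point of the discussion is the bare electronic surface, where the calculation finds a 13.4 kcal/mol barrier at ωB97M-V/def2-TZVP//B3LYP-D3(BJ)/ma-def2-SVP (with p functions on hydrogen) in a conductor-like polarizable continuum model of water, in electronic energy, above the separated molecules. Zero-point energy is the next kind to consider, and with it the step shows a 10.8 kcal/mol barrier at ωB97M-V/def2-TZVP//B3LYP-D3(BJ)/ma-def2-SVP (with p functions on hydrogen) in a conductor-like polarizable continuum model of water, in electronic energy with zero-point energy, above the separated molecules. Enthalpy then brings a 9.5 kcal/mol barrier at ωB97M-V/def2-TZVP//B3LYP-D3(BJ)/ma-def2-SVP (with p functions on hydrogen) in a conductor-like polarizable continuum model of water, in enthalpy, above the separated molecules. Free energy comes next, at first with every vibration treated as harmonic, and the step then has a 20.8 kcal/mol barrier at ωB97M-V/def2-TZVP//B3LYP-D3(BJ)/ma-def2-SVP (with p functions on hydrogen) in a conductor-like polarizable continuum model of water, in free energy (harmonic, 1 atm), above the separated molecules.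

The treatment of low modes after Grimme gives each vibration an entropy between that of a harmonic oscillator and that of a free rotor, nearer the rotor the softer the vibration, while zero-point energy and enthalpy stay harmonic. Applied to this saddle point, that treatment yields a 20.9 kcal/mol barrier at ωB97M-V/def2-TZVP//B3LYP-D3(BJ)/ma-def2-SVP (with p functions on hydrogen) in a conductor-like polarizable continuum model of water, in free energy (low modes after Grimme, 1 atm), above the separated molecules.

The standard state is the remaining choice. With harmonic vibrations, the computed value is an 18.9 kcal/mol barrier at ωB97M-V/def2-TZVP//B3LYP-D3(BJ)/ma-def2-SVP (with p functions on hydrogen) in a conductor-like polarizable continuum model of water, in free energy (harmonic, 1 M), above the separated molecules. With the low modes treated as above, the step has a 19.0 kcal/mol barrier at ωB97M-V/def2-TZVP//B3LYP-D3(BJ)/ma-def2-SVP (with p functions on hydrogen) in a conductor-like polarizable continuum model of water, in free energy (low modes after Grimme, 1 M), above the separated molecules.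

That leaves the end of the path. The step has a reaction energy of 8.7 kcal/mol at ωB97M-V/def2-TZVP//B3LYP-D3(BJ)/ma-def2-SVP (with p functions on hydrogen) in a conductor-like polarizable continuum model of water, in electronic energy, between the minima at the two ends of the path. The step also shows a reaction energy of 11.1 kcal/mol at B3LYP-D3(BJ)/ma-def2-SVP (with p functions on hydrogen) in a conductor-like polarizable continuum model of water, in electronic energy, between the minima at the two ends of the path.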